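Look first at the rings and how they are joined. `Fc1cc2[n:8]([c:1](-[c:6]3[cH:2]ncn[c:7]3[CH2:9]C)[n:3]c2cc1F)C1C[CH2:4]1`, compound P, has a pyrimidine ring tied by one single bond to the carbon between the two nitrogens of a benzimidazole, whose benzene part carries two fluorines on neighbouring carbons. `c1c(cc(C)c(c1)[C@@H]1N(C(=O)c2[n:16][c:12]([n:14](C(C)C)c12)-[c:13]1[c:11]([O:10]C)ccc[cH:15]1)c1c(ccc(Cl)c1)C)Cl`, compound Q, has a benzene ring tied by one single bond to the carbon between the two nitrogens of an imidazole. That imidazole shares an edge with a lactam ring, and the lactam carries two further benzene rings, each with a chlorine and a methyl group, one on its nitrogen and one on its ring carbon next to that nitrogen.

The step, each time, is a turn around the bond between two aromatic rings, by way of the flat form. Every figure here comes from one calculation. Behind both energies and geometries stands OrbMol v2, which is a neural network potential. Now set the drawings side by side. In both, a six-membered aromatic ring meets the carbon between two nitrogens of an imidazole ring: C6-C1 in compound P, C13-C12 in compound Q. What differs at that spot? The six-membered ring is a pyrimidine in the first and a benzene in the second, and the neighbours differ too. Around C6-C1 of compound P, C2 bears a hydrogen, C7 bears a methylene carbon, N3 is bare and N8 bears a branched alkyl carbon. Of the four atoms beside the axis of compound Q, N14 bears a branched alkyl carbon, N16 is bare, C11 bears a methoxy group and C15 bears a hydrogen.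

Walk compound P over the top. Which atoms meet? Going through the plane brings C7 of compound P past N3 and C2 past N8. How far does it turn? The twist about C6-C1 of compound P goes from about 50° in the starting form to 13° at the top of the barrier and to about 70° in the final form. The torsion C7-C6-C1-N8 of compound P is 164° at the top of the barrier. Which contacts appear on the way? Where C7 of compound P passes N3, H9···N3 closes to 2.30 Å at the top of the barrier, and where C2 of compound P passes N8, the nearest approach is H2···H4 at 2.27 Å. Does the axis itself change? C6-C1 of compound P is 1.47 Å in the starting form, 1.48 Å at the top of the barrier and 1.47 Å in the final form, and the angle C6-C1-N3 of compound P is 125° in the starting form, 122° at the top of the barrier and 124° in the final form.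

Now compound Q. Who lines up with whom? In the flat form of compound Q C11 lines up with N16, and C15 with N14. And the turn? The angle between the two ring planes of compound Q is about 65° in the starting form, 7° at the top of the barrier and about 55° in the final form. What comes nearest on the methoxy side? Where C11 of compound Q passes N16, O10···N16 closes to 2.56 Å at the top of the barrier. The potential imitates ωB97M-V/def2-TZVPD.

Now the cost. What is your yardstick? Energies are gas-phase electronic energy, counted from the starting minimum. The numbers give a climb of 7.3 kcal/mol to the saddle point for compound P and a barrier of 12.9 kcal/mol for compound Q. A single starting conformer stands behind each barrier. Where do the turns end? Counted from the start, the final form of compound P is 1.0 kcal/mol higher, which leaves 6.3 kcal/mol for the reverse step of compound P. The end of compound Q lies at 0.1 kcal/mol against the start, which counts as level. Compound Q has the higher barrier, 5.6 kcal/mol above that of compound P. Look back at the drawings: the fluorines belong to compound P, the lactam ring and its chlorine-bearing benzene rings to compound Q. These molecules differ in more than the groups beside the axis. How many ways over the top stand behind these figures? One transition state was computed for each molecule, and others may exist.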